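On the board we have `c1cc([C:2](CSC2=CC(C(=CC2=O)NC[C@H](O)C)=O)=[CH2:6])ccc1.C1CCC[CH:3]C1>>[CH:3]1([CH2:6][C:2](c2ccccc2)CSC2C(C=C(C(=O)C=2)NC[C@H](O)C)=O)CCCCC1`, and the one bond to make is C6-C3. Nothing has to break outright, but the double bond C6-C2 becomes single. The change drawn is an addition of a carbon radical to the methylene carbon of a vinyl arene.

Let us look at what sits on these atoms. C6 is a terminal methylene carbon, carrying two hydrogens and bonded to C2. C2 carries the phenyl ring and a methylene group leading to sulfur. That sulfur is attached to a six-membered ring with two carbonyl groups and an amino side chain ending in a secondary alcohol. C3 is the radical carbon of the cyclohexyl radical, bonded to two ring carbons and one hydrogen. In the product C3 is bonded to C6, and the unpaired electron is on C2, next to the phenyl ring.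

So we have some questions to put. How close do C6 and C3 come at the saddle point? How much has C6-C2 stretched there? How high does the barrier lie, and where does the step finish?

The optimised structure has a C6-C3 distance of 2.32 Å at the saddle point, alongside C6-C2 measuring 1.36 Å in the transition state. Beside these we set the two outer pictures, with a C6-C2 length of 1.33 Å at the reactant end of the path and C6-C2 measuring 1.50 Å in the path's last minimum. The new bond itself shows C6-C3 measuring 1.55 Å at the path's product end.

Now for the energy: barriers start from the two partners' complex, as gas-phase free energy (1 atm, 298 K, low modes after Grimme). The origin of the energies and structures is a neural network potential, OrbMol v2. The climb comes out in the calculation as a barrier of 7.1 kcal/mol. For the step as a whole we write down a reaction energy that comes to -24.6 kcal/mol from start to end of the path. A single conformer and arrangement of the partners was followed, and a lower one is not ruled out. The potential approximates ωB97M-V in def2-TZVPD.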